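`CCC[CH2:5][OH:3].C[C:7](COC(F)(F)F)=[O:4]`

Notes for later, starting from the drawing. C5 carries O3 with its H3, the hydrogen H5 and a propyl chain. C7 carries a methyl group, a trifluoromethoxymethyl group and the double bond to O4. As drawn: `CCC[CH2:5][OH:3].C[C:7](COC(F)(F)F)=[O:4]>>CCC[CH:5]=[O:3].C[C@H:7](COC(F)(F)F)[OH:4]`.

As drawn, from left to right, this step is an uncatalysed transfer of two hydrogens from an alcohol to a carbonyl group.

Two bonds break, H5-C5 and O3-H3, and two form, H5-C7 and H3-O4. C5-O3 rises to a double bond and C7-O4 drops to a single bond.

The forecaster pictured H3 and H5 moving in one concerted motion through a cyclic arrangement. It reasoned that no metal or base would be there to polarise either partner. It argued that the hydride would have to leave a weakly activated C5. It judged the synchronous double transfer to be intrinsically costly. It expected charge separation to build up at the saddle point. The forecaster thought the trifluoromethoxymethyl group would make C7 somewhat more electrophilic and should trim the climb slightly.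

For the two ends, the forecaster reasoned that forming an aldehyde from a ketone should cost energy because the extra alkyl substituent would stabilise the ketone carbonyl. It expected the group on C7 to destabilise that carbonyl and offset part of this cost. It concluded that the step would end uphill.

Convention for everything below: unless something else is named, an energy here is an electronic energy at ωB97M-V/def2-TZVP on geometries from B3LYP-D3(BJ)/def2-SVP in the gas phase and a barrier is counted from the separated molecules.

The reference number for this saddle point is a 26.8 kcal/mol barrier in electronic energy above the separated molecules at ωB97M-V/def2-TZVP//B3LYP-D3(BJ)/def2-SVP in the gas phase. The blind forecast of 42.0 kcal/mol for the barrier in electronic energy above the separated molecules at ωB97M-V/def2-TZVP//B3LYP-D3(BJ)/def2-SVP in the gas phase was 15.2 kcal/mol too high.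

Now the same saddle point in other kinds of energy. Zero-point energy comes in first, with a 23.9 kcal/mol barrier in electronic energy with zero-point energy above the separated molecules at ωB97M-V/def2-TZVP//B3LYP-D3(BJ)/def2-SVP in the gas phase.

The enthalpy of activation is the heat content of the saddle point minus that of the separated molecules, with zero-point and thermal terms included.

Here that kind of energy gives a 23.2 kcal/mol barrier in enthalpy above the separated molecules at ωB97M-V/def2-TZVP//B3LYP-D3(BJ)/def2-SVP in the gas phase. Free energy comes next, with a 37.1 kcal/mol barrier in free energy (harmonic, 1 atm) above the separated molecules at ωB97M-V/def2-TZVP//B3LYP-D3(BJ)/def2-SVP in the gas phase. The treatment of low modes then gives a 37.9 kcal/mol barrier in free energy (low modes after Grimme, 1 atm) above the separated molecules at ωB97M-V/def2-TZVP//B3LYP-D3(BJ)/def2-SVP in the gas phase. The standard state enters with a 35.2 kcal/mol barrier in free energy (harmonic, 1 M) above the separated molecules at ωB97M-V/def2-TZVP//B3LYP-D3(BJ)/def2-SVP in the gas phase. Both choices at once give a 36.0 kcal/mol barrier in free energy (low modes after Grimme, 1 M) above the separated molecules at ωB97M-V/def2-TZVP//B3LYP-D3(BJ)/def2-SVP in the gas phase.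

On to the level of theory. The barrier in electronic energy above the separated molecules in the gas phase, always with the saddle point and the minima on both sides as optimised at B3LYP-D3(BJ)/def2-SVP, comes to 17.9 kcal/mol at B3LYP-D3(BJ)/def2-SVP, 20.8 kcal/mol at B3LYP-D3(BJ)/6-31G(d), 25.7 kcal/mol at M06-2X/6-311+G(d,p), 25.7 kcal/mol at ωB97X-D/def2-TZVP and 26.8 kcal/mol at ωB97M-V/def2-TZVP. Taking the geometry's own level as the reference, from B3LYP-D3(BJ)/def2-SVP to B3LYP-D3(BJ)/6-31G(d)//B3LYP-D3(BJ)/def2-SVP the barrier, counted from the separated molecules, rises by 2.9 kcal/mol; both barriers are in electronic energy in the gas phase. Likewise, from B3LYP-D3(BJ)/def2-SVP to M06-2X/6-311+G(d,p)//B3LYP-D3(BJ)/def2-SVP the barrier, counted from the separated molecules, rises by 7.8 kcal/mol; both barriers are in electronic energy in the gas phase. In the same way, from B3LYP-D3(BJ)/def2-SVP to ωB97X-D/def2-TZVP//B3LYP-D3(BJ)/def2-SVP the barrier, counted from the separated molecules, rises by 7.8 kcal/mol; both barriers are in electronic energy in the gas phase.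

Continuum solvent comes last. The barrier, counted from the separated molecules, rises by 1.6 kcal/mol on the way from the gas phase into a conductor-like polarizable continuum model of toluene, at B3LYP-D3(BJ)/def2-SVP, in electronic energy, and the barrier, counted from the separated molecules, rises by 1.5 kcal/mol on the way from the gas phase into the SMD (solvation model based on density) continuum model of toluene, at B3LYP-D3(BJ)/def2-SVP, in electronic energy. The barrier, counted from the separated molecules, rises by 2.7 kcal/mol on the way from the gas phase into a conductor-like polarizable continuum model of acetonitrile, at B3LYP-D3(BJ)/def2-SVP, in electronic energy, and the barrier, counted from the separated molecules, rises by 2.1 kcal/mol on the way from the gas phase into the SMD (solvation model based on density) continuum model of acetonitrile, at B3LYP-D3(BJ)/def2-SVP, in electronic energy.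

That leaves where the step leads. The path closes with a reaction energy that comes to -1.4 kcal/mol in electronic energy between the minima at the two ends of the path at ωB97M-V/def2-TZVP//B3LYP-D3(BJ)/def2-SVP in the gas phase. The geometry's own level gives a reaction energy that comes to -1.0 kcal/mol in electronic energy between the minima at the two ends of the path at B3LYP-D3(BJ)/def2-SVP in the gas phase. The two sides apart give a reaction energy that comes to -1.1 kcal/mol in electronic energy between the separate, relaxed molecules of the two sides at ωB97M-V/def2-TZVP//B3LYP-D3(BJ)/def2-SVP in the gas phase. The blind forecast of 2.0 kcal/mol for the reaction energy in electronic energy between the separate, relaxed molecules of the two sides at ωB97M-V/def2-TZVP//B3LYP-D3(BJ)/def2-SVP in the gas phase was 3.1 kcal/mol too high.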